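`COc1cc(C[C:1](c2ccco2)=[O:6])cc(OC)c1OC.[RuH:4]<-1<-2<-3<-4<-5<-6([N](S(=O)(C)=O)CC[NH2:3]1)<-[cH]1[cH]2[cH]6[cH]5[cH]3[cH]41`

The organic partner is a ketone, and its reacting site is the carbonyl, C1-O6, where C1 is bonded to a furan ring and to a methylene group that ends in a trimethoxyphenyl ring. In the drawing it is a separate molecule beside the ruthenium complex, with its carbonyl as the only site touched by the step.

The step reads as follows: `COc1cc(C[C:1](c2ccco2)=[O:6])cc(OC)c1OC.[RuH:4]<-1<-2<-3<-4<-5<-6([N](S(=O)(C)=O)CC[NH2:3]1)<-[cH]1[cH]2[cH]6[cH]5[cH]3[cH]41>>COc1cc(C[C@@H:1](c2ccco2)[OH:6])cc(OC)c1OC.[Ru:4]<-1<-2<-3<-4<-56(<-[cH]7[cH]1[cH]2[cH]3[cH]5[cH]47)[NH:3]CC[N]6S(=O)(C)=O`. OrbMol v2 (a neural network potential) yielded the energies and geometries. In the starting complex Ru4 holds benzene and a mesylated ethylenediamine. On this complex H4 sits directly on Ru4, and H3 sits on N3, the amine nitrogen, which carries a second hydrogen as well; the other nitrogen bears the methanesulfonyl group. As drawn, C1-H4 and O6-H3 form, and Ru4-H4 and N3-H3 break. The drawing shows a transfer of two hydrogens, one from ruthenium and one from nitrogen, to a carbonyl group. The drawing of the end gives an alcohol, with a defined configuration at C1, and a ruthenium complex in which N3 keeps its remaining hydrogen.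

The drawing leaves several matters open. How do the partners lie against each other, and which ring of the ketone sits by the ring ligand of the metal? How far has each hydrogen travelled at the transition state, and does one lead the other? What becomes of the carbonyl there, and how straight are the paths of the moving hydrogens? Does the path pass through an intermediate?

The shape comes first. At the start and at the end the two molecules make up one complex. In the arrangement computed, the aromatic ring on C1 faces the ring ligand of Ru4. Bond lengths at the start and the end are left out, as too few were checked.

Attention turns to the saddle point. At the saddle point C1-H4 stands at 1.23 Å, and Ru4-H4 reads 1.96 Å at the saddle. O6-H3 stands at 1.39 Å at the saddle, and N3-H3 is 1.14 Å at the saddle. At the saddle point O6-C1 comes to 1.32 Å, and Ru4-N3 is 2.10 Å at the saddle. At the transition state the angle Ru4-H4-C1 comes to 145°, and the angle N3-H3-O6 is 167° at the saddle. The hydride still bridges metal and carbon at the saddle point, nearer to carbon, while the proton is on the move.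

The energies complete the walk. OrbMol v2 aims to copy ωB97M-V/def2-TZVPD, and a small network taught at this level on like steps corrected the electronic energies. The path runs through to the alcohol, and it is less sure that no ion pair, with the hydride alone moved, lies on the way behind a saddle point of its own. The measure is gas-phase electronic energy, from the starting minimum. The step demands a climb of 17.1 kcal/mol to the saddle point. The barrier is counted from a single arrangement and conformer of the partners, and a lower one may exist. The second minimum sits 3.7 kcal/mol above the first, and the alcohol complex faces 13.4 kcal/mol for the reverse step. Zero-point energy is missing from the electronic energies, while a hydrogen moves in this step.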